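`C[Si](C)(C)[C:2]1=[CH:9][CH:7]=[CH:1][C:3](C)(C)[S:6]1`

Two methyl groups sit on C3 and a trimethylsilyl group sits on C2 in the reaction drawn as `C[Si](C)(C)[C:2]1=[CH:9][CH:7]=[CH:1][C:3](C)(C)[S:6]1>>C[Si](C)(C)[C:2](/[CH:9]=[CH:7]\[CH:1]=[C:3](C)C)=[S:6]`. The step drawn here, read from left to right, is a six-electron ring opening of a 2H-thiopyran, in which the bond from sulfur to the saturated ring carbon breaks, to an open-chain thiocarbonyl compound with a cis middle double bond. The reactant is a six-membered ring in which S6 joins these two carbons, and C9, C7 and C1, each bearing one hydrogen, complete the ring from C2 round to C3. C3 is bonded to S6, C1 and its two methyl groups, while C2 is bonded to S6, silicon and C9. The ring holds two carbon-carbon double bonds, C9-C2 and C1-C7, linked by the single bond C7-C9. S6-C3 breaks. S6-C2 rises to a double bond, C3-C1 rises to a double bond, and C7-C9 rises to a double bond. C1-C7 drops to a single bond, and C9-C2 drops to a single bond. The new chain runs from sulfur at one end to C3 at the other, where the two methyl groups now stand on a double-bonded carbon, and C2 bears the thiocarbonyl sulfur beside the trimethylsilyl group. In this class one molecule passes through the saddle point; level, geometries and harmonic frequencies: B3LYP-D3(BJ)/def2-SVP; an ideal gas, 298.15 K, 1 atm; barriers count from the reactant at its lowest located minimum. The Gibbs free energy of activation is the electronic barrier plus the changes in zero-point energy and thermal enthalpy, plus the entropy term, which is minus the temperature times the change in entropy. This step has an electronic barrier of 23.9 kcal/mol; in free energy it stands at 22.5 kcal/mol: a correction of -1.4 kcal/mol. Taken alone the entropy term amounts to -0.2 kcal/mol; with one molecule, translation is kept and rotation nearly so, and what changes is vibration. In the 53 steps counted for this class the median correction is -1.6 kcal/mol, four in five from -2.2 kcal/mol to -1.4 kcal/mol; this step's correction lies at the upper end of that range. A margin of 0.6 kcal/mol around the electronic barrier less 1.6 kcal/mol took in at least four in five of these steps: keep it for a further step. Here: 23.9 kcal/mol less 1.6 kcal/mol leaves 22.3 kcal/mol, against 22.5 kcal/mol computed: 0.2 kcal/mol apart, inside the margin. B3LYP-D3(BJ)/def2-SVP puts this step's electronic barrier too low: on the same geometries ωB97M-V/def2-TZVP gives 32.2 kcal/mol.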